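Structures first: `C([C@@H]1CC(=O)c2c(O)ccc(c2S1)Cl)[CH:9]=[O:7].[OH:6][C:2]([C@@H]1CCC[N:1]1[C:11]1CCOC[CH:5]=1)=O>>C1/[N+:1](=[C:11]2\CCOC[C@H:5]2[C@@H:9](C[C@@H]2CC(c3c(S2)c(Cl)ccc3O)=O)[OH:7])[C@H]([C:2]([O-:6])=O)CC1`.

The forecaster reasoned that C5 of the enamine would attack C9 of the aldehyde. It expected the acid on the pyrrolidine ring to hand H6 to O7 in the same event. The forecaster pictured a cyclic arrangement in which the acid would activate the carbonyl and neutralise the developing alkoxide. It thought the enamine fairly electron-rich, with N1 pushing density through C11 into C5. It reasoned that the ring oxygen would slightly lower the nucleophilicity of C5. The forecaster argued that internal proton delivery would ease the penalty of a bare alkoxide. From these points it inferred a figure for the barrier.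

The forecaster then turned to the shape of the saddle point. It reasoned that charge would have to build up before the proton moved decisively. It expected a moderately late C9-C5 bond, and it guessed a length for that bond. The forecaster expected the proton to be well advanced, since the developing alkoxide would be far more basic than the carboxylate. It expected H6 to sit closer to O7 than to O6, and it guessed a length for O7-H6.

Now I read the drawing for myself. The substrate brings C9 and O7. The pyranone proline enamine brings C5, C11, N1 and the acid with O6 and H6. On the left, C11 and C5 share a double bond, and N1 is attached to C11. On the right, N1 and C11 share the double bond, and C5 is bonded to C9. C9-C5 forms. O7-H6 forms. H6-O6 breaks. C9-O7 drops from a double to a single bond. In the product, N1 bears a positive charge and O6 a negative one. I commit to that list of changes.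

The change drawn is an addition of a proline enamine to an aldehyde.

How high is this step? I need the calculation for that.

A neural network potential named OrbMol v2 yielded the energies and structures.

Barriers start from the two partners' complex, in gas-phase electronic energy.

The calculation arrives at an 11.8 kcal/mol barrier. Only one starting arrangement and conformer of the partners was followed.

The blind forecast of 13.0 kcal/mol for the barrier turned out 1.2 kcal/mol too high.

For the step as a whole, I write down a -1.6 kcal/mol reaction energy, between the two end minima.

Next I look at the saddle point itself.

The Wiberg bond orders stem from GFN2-xTB.

I begin with the new carbon-carbon bond. The optimised structure has C9-C5 of length 2.01 Å in the transition structure.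

The guess of 2.05 Å for C9-C5 turned out 0.04 Å too long.

The same picture carries a bond order of 0.41 for C9-C5, a bond order of 1.35 for C11-C5 and a bond order of 1.37 for N1-C11.

In the product, I find C9-C5 of length 1.56 Å at the path's product end.

That settles the carbon side for me. I move to the proton and its two oxygen atoms. The acid in the reactant has an H6-O6 separation of 0.98 Å at the path's start.

The saddle point has a bond order of 0.74 for H6-O6 in the transition structure and a bond order of 0.10 for O7-H6.

One comparison remains for me to set down.

O7-H6 at the saddle, 1.62 Å, is longer than H6-O6, 1.01 Å. The guess that H6 would sit closer to O7 than to O6 did not hold.

The blind guess of 1.20 Å for O7-H6 in the transition state lay 0.42 Å too short. The potential mimics ωB97M-V with def2-TZVPD. To agree with DFT on like steps, the energy of the saddle point was lowered by three tenths of a kcal/mol. The electronic energies contain no zero-point energy, and a hydrogen moves in this step.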